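The reaction is `O=[C:4]1[CH2:3][C@@H:6](c2cccc(Cl)c2)[O:5]1>>O=[C:4]=[CH2:3].Clc1cccc([CH:6]=[O:5])c1`, and its left side already shows where the groups sit. The reactant is a lactone with a four-membered ring. C6 carries one hydrogen and an aryl group, a phenyl ring with chlorine meta to the point of attachment. C3, its neighbour in the ring, is a methylene carbon with two hydrogens. C4 is the carbonyl carbon, and its carbonyl oxygen lies outside the ring. O5 is the ring oxygen, bonded to C4 and to C6, and these two ring atoms make up the ester linkage. C6 is the one stereocentre of the reactant as drawn.

Reading from left to right, the ring has to come apart across two opposite bonds. C3-C6 breaks. O5-C4 breaks. Each of the two remaining ring bonds stays within one product. C3-C4 rises to a double bond, and with the carbonyl oxygen still on C4 and both hydrogens still on C3 this gives the ketene `C=C=O`. C6-O5 rises to a double bond, and with the aryl group and the hydrogen still on C6 this gives the aldehyde `[O:5]=[CH:6]c1cccc(Cl)c1`. No bond forms between atoms that were apart in the reactant. C6 ends with three neighbours, so the stereocentre is gone in the aldehyde. The aryl ring and its chlorine stay untouched, and no atom on either side of the arrow bears a formal charge.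

How high is the saddle point that links these structures? Energies are electronic, at B3LYP-D3(BJ)/def2-SVP; the barrier is counted from the minimum at the reactant end of the path; each number in a solvent rests on single points at the gas-phase geometries and is set against the gas phase; 0.5 kcal/mol or less counts as about the same. The calculation gives this step a barrier of 46.3 kcal/mol in the gas phase. For acetonitrile, the conductor-like model lowers the barrier by 0.2 kcal/mol; SMD raises it by 0.5 kcal/mol: both count as about the same as in the gas phase. For toluene, the conductor-like model lowers the barrier by 0.1 kcal/mol; SMD raises it by 0.6 kcal/mol: the first counts as about the same as in the gas phase. Between the two solvents in the conductor-like model the barrier differs by 0.1 kcal/mol, which counts as about the same. By charge is meant the IAO charge. The labelled atoms are C3, C4, O5 and C6, the ring atoms of the lactone as drawn, and at them C3-C6 and O5-C4 break, and C3-C4 and C6-O5 each rise to a double bond. The labelled atoms bear 0.12 e more charge, whatever its sign, at the transition state than at the reactant end of the path. In every 100 steps computed alike whose labelled atoms bear over 0.10 e more charge, signs aside, at the transition state, acetonitrile in the conductor-like model lowers the barrier in 62, raises it in 17 and leaves it about the same in 21: this step belongs to the 21 with about the same barrier; in SMD acetonitrile leaves this step's barrier about the same. For steps of this kind the more reliable ωB97M-V/def2-TZVP puts the gas-phase barrier about 5 kcal/mol higher than B3LYP-D3(BJ)/def2-SVP does, which would make it about 51 kcal/mol for this step.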